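Start with the drawing, and read off which groups sit on the reacting atoms: `CO[C:3]([O:6][CH2:9][C:2](c1cc(F)cc(F)c1)=[CH2:8])=[S:7]>>CO[C:3](=[O:6])[S:7][CH2:8][C:2](c1cc(F)cc(F)c1)=[CH2:9]`. As drawn, from left to right, this step is a [3,3] rearrangement of an O-allylic thiono compound to the S-allylic thiolo compound, drawn as one step.

What sits on C3 in the reactant? A methoxy group, the oxygen O6 by a single bond and the sulfur S7 by a double bond. O6 carries the allylic chain through C9, a methylene carbon joined to C2. And what sits on C2? An aryl group, a phenyl ring with a fluorine at each of its two meta positions, and another methylene carbon, C8, held by a double bond. What has to change to reach the product? S7-C8 forms and O6-C9 breaks. At C3, C3-O6 rises to a double bond and S7-C3 drops to a single bond. At C2, C9-C2 rises to a double bond and C2-C8 drops to a single bond. What do you have in the product? C3 carries the methoxy group, O6 as a carbonyl oxygen, and S7, and S7 now holds the allylic chain through C8. You can tell the two methylene carbons apart by their labels: C9, on oxygen in the reactant, is the alkene end in the product, and C8, the alkene end in the reactant, stands on sulfur in the product.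

The level is B3LYP-D3(BJ)/def2-SVP throughout, and the kind of energy is electronic; the structures are the gas-phase ones throughout, and a solvent model is laid on them in single-point calculations; the zero of every barrier is the reactant at its lowest located minimum. In the gas phase this step's barrier is 26.4 kcal/mol; in a conductor-like polarizable continuum model of acetonitrile it is 24.8 kcal/mol, and the shift is -1.6 kcal/mol. In the class as counted, 367 steps, the same change of medium shifts the barrier by -1.6 kcal/mol in the median, and by -2.5 kcal/mol to -0.5 kcal/mol in eight of ten; this step is one of the counted; it lies within that span. For a further step that belongs to this class, to get the barrier in the conductor-like model of acetonitrile, take 1.6 kcal/mol off the one in the gas phase, the margin being 1.1 kcal/mol, the span's greatest distance from the median; the margin tells how well the one medium's barrier can stand in for the other's, nothing on the continuum model's accuracy; at 1.1 kcal/mol the margin is over half of the median's 1.6 kcal/mol: the rule says which way the barrier shifts rather than how far. For the step at hand, 26.4 kcal/mol less 1.6 kcal/mol gives 24.8 kcal/mol, the very value computed in the conductor-like model of acetonitrile, to the tenth; without the 1.6 kcal/mol of the rule the gap is 1.6 kcal/mol. This step's numbers are for its chair transition state.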